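B: What does the saddle point between these two molecules look like, and how high does it stand?

A: Begin with the drawing: `O=C1/C(SC(N1CC(NOC[CH:2]=[CH2:4])=O)=O)=C/c1ccccc1.C1CCCC([C:1]#[N+:3][O-:6])C1>>C1([C:1]2=[N:3][O:6][C@H:2]([CH2:4]2)CONC(CN2C(=O)S/C(C2=O)=C\c2ccccc2)=O)CCCCC1`

As drawn, the step is a cycloaddition of a nitrile oxide to a terminal alkene.

B: Which bonds have to form?

A: Two bonds form, C4-C1 and C2-O6. The substrate brings the alkene carbons C2 and C4; the cyclohexyl nitrile oxide brings C1, N3 and O6.

B: And the bonds inside each partner?

A: C4-C2 is drawn double in the substrate and becomes a single bond in the product. C1-N3 is drawn triple in the reactant and double in the product. N3-O6 is drawn single on both sides, and in the reactant N3 bears a formal positive charge and O6 a formal negative one. The product holds a new five-membered ring.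

B: What sits on the reacting atoms?

A: C4 is a terminal methylene carbon with two hydrogens. C2 carries one hydrogen and a methylene group, which links it through oxygen to the amide nitrogen. C1 carries the cyclohexyl ring.

B: Then three questions. How long are the two new bonds at the transition state? How far has each of them come? Which partner gives up charge?

B: How high is the saddle point, then?

A: The neural network potential OrbMol v2 provided both energies and geometries. The potential was trained to match ωB97M-V with def2-TZVPD. Energies and geometries both carry a correction from a small network taught on similar steps at the potential's target DFT level.

A: A note on terms: bond orders (Wiberg) and charges were taken from GFN2-xTB. The optimised structure has lengths of 2.12 Å for C4-C1 and 2.29 Å for C2-O6 at the saddle point. The same two bonds appear in the product as C4-C1 at 1.51 Å at the path's product end and C2-O6 at 1.44 Å at the path's end.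

B: And the bond orders?

A: The two new bonds stand as C4-C1 with a bond order of 0.30 at the saddle and C2-O6 with a bond order of 0.20. Inside the partners there is C4-C2 with a bond order of 1.67, C1-N3 with a bond order of 2.09 and N3-O6 with a bond order of 1.35.

B: Which way does the charge go?

A: The substrate has given up electron density at the transition state, and the cyclohexyl nitrile oxide has taken up electron density at the saddle point.

The scale is gas-phase electronic energy, from the separate molecules. This step comes out with an activation barrier of 7.2 kcal/mol. The barrier comes from a single initial conformer.

B: And where does the step finish?

A: The calculation shows an energy of reaction of -55.8 kcal/mol, between the separated, relaxed molecules of both sides.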